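`COC(=O)[N:9]=[N+:2]=[N-:3].FC[C:4]#[CH:6]>>COC(=O)[n:9]1[n:2][n:3][c:4](CF)[cH:6]1`

`COC(=O)[N:9]=[N+:2]=[N-:3].FC(F)C[C:4]#[CH:6]>>COC(=O)[n:9]1[n:2][n:3][c:4](CC(F)F)[cH:6]1`

The two reactions drawn here belong to one class: read from left to right, each is a 1,3-dipolar cycloaddition of an azide to an alkyne.

The single change between the two structures lies in the alkyne: the fluoro member has a fluorine atom on the methylene carbon of the side chain, and the difluoromethyl member has a difluoromethyl group on that same carbon. The methylene carbon is bonded to C4, one of the two alkyne carbons, so the changed group stands one carbon removed from a reacting atom and forms no bond of its own. The azide is the same molecule in both members: a chain of three nitrogens, N9, N2 and N3, with a methoxycarbonyl group on N9. In each alkyne the triple bond joins C4 to C6, the terminal carbon, which bears a hydrogen. Two bonds form, N9-C6 and N3-C4, and no bond breaks as drawn. Each product contains a five-membered triazole ring of three nitrogens and two carbons. In that ring the methoxycarbonyl group remains on N9, the hydrogen on C6, and the side chain on C4: the methylene carbon with its fluorine in the fluoro member, and with its difluoromethyl group in the difluoromethyl member.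

The barriers are given in electronic energy, all of them at B3LYP-D3(BJ)/def2-SVP; gaps of 1.0 kcal/mol or less are left uncalled; a barrier means, for both members, the height above the separated molecules; one set of geometries, from the gas phase, serves both media.

In the gas phase one finds a barrier of 12.2 kcal/mol for the fluoro member and of 13.6 kcal/mol for the difluoromethyl member; between the two lies a gap of 1.4 kcal/mol, the fluoro member being the lower.

In a conductor-like polarizable continuum model of acetonitrile the calculation gives 14.6 kcal/mol for the fluoro member and 16.2 kcal/mol for the difluoromethyl member: the two lie 1.6 kcal/mol apart, and the fluoro member has the lower barrier.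

The fluoro member's barrier moves by +2.4 kcal/mol from the gas phase to the conductor-like model of acetonitrile, the difluoromethyl member's by +2.6 kcal/mol; the gap, the difluoromethyl member's barrier less the fluoro member's, goes from +1.4 kcal/mol to +1.6 kcal/mol: a move of 0.2 kcal/mol.

Taking the counted pairs of the class together, 420 pairs of 327 reactions, a gap moves by 0.3 kcal/mol in the median where a barrier moves by 2.0 kcal/mol (sizes alone), and by 0.8 kcal/mol or less in eight pairs of ten; of the 226 pairs whose gap is called in the gas phase, the order in the conductor-like model of acetonitrile is the same in 185, the reverse in none and too close to call in 41; this pair is among those counted.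

When a further pair of the class is taken up, the gap in the gas phase carries over to the conductor-like model of acetonitrile as it is, within 0.8 kcal/mol in eight cases of ten; a barrier by itself moves by 2.0 kcal/mol in the median, at least twice as far as a gap (0.3 kcal/mol); the 0.8 kcal/mol comes from the spread of the gaps' moves and says nothing of the error of the continuum model.

The gap of this pair moves by 0.2 kcal/mol, which lies within the 0.8 kcal/mol that covers eight cases of ten; the order of the two holds, with the fluoro member the lower in the gas phase as in the conductor-like model of acetonitrile.

How often such an estimate holds was counted on some computed cases of the class; for further cases it may hold less often.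

With the geometries unchanged, a better level, ωB97M-V/def2-TZVP, gives gas-phase barriers of 19.0 kcal/mol for the fluoro member and 20.8 kcal/mol for the difluoromethyl member.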